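Stand with me at the reactant end of the path, where every bond is still as drawn. You have two molecules. One is `CC[C:6]#[N+:1][CH2-:5]`: a methylene carbon C5 that carries the formal negative charge, the positively charged nitrogen N1 next to it, and then C6, triply bonded to N1 and bearing an ethyl group. The other is `C[C:7]#[C:2]Br`, an alkyne in which C2 holds the bromine and C7 holds a methyl group.

Now look at the product, `CC[C:6]1=[N:1][CH2:5][C:2](Br)=[C:7]1C`. What has to happen to get there? Two new bonds are needed. C6-C7 forms, which joins the ethyl-bearing carbon to the methyl-bearing carbon. C5-C2 forms, which joins the methylene carbon to the bromine-bearing carbon. With these two links in place the atoms N1, C5, C2, C7 and C6 make up a five-membered ring. Inside the alkyne, C7-C2 drops to a double bond, and so does C6-N1 in the other partner. The formal charges on N1 and C5 are gone in the drawn product.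

That leaves you with several open questions. Does the path have a stop along the way? Where on it does the transition state lie? How high is the climb? And where do the two new bonds stand at the top?

Two conventions are needed for what comes. For the bonds, by bond order is meant the Wiberg bond order in the IAO basis, by charge the IAO charge. For the energies, what follows is electronic energy at B3LYP-D3(BJ)/def2-SVP in the gas phase wherever nothing else is named, with each barrier counted from the complex of the two partners.

Take the shape of the path as the opening question. According to the calculation, the path runs in one stage. And the position of the top? Here the transition state lies at 24% of the stretch of the path in which the bonds change, and judged by how far the bond changes have come, the transition state is early.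

So go to that region and look at the two gaps that have to close, the one between C6 and C7 and the one between C5 and C2. In the computed path, at 25% of the stretch of the path in which the bonds change the electronic energy at B3LYP-D3(BJ)/def2-SVP in the gas phase is 12.3 kcal/mol above the complex of the two partners, with C6-C7 at 2.54 Å (bond order 0.18), C5-C2 at 2.49 Å (0.19). How do the two compare at the top itself? The finding is that C5-C2 and C6-C7 are about equally far along at the transition state.

How high is the climb, then? The path's own top corresponds to a barrier in electronic energy above the complex of the two partners at B3LYP-D3(BJ)/def2-SVP in the gas phase that comes to 12.3 kcal/mol. A second energy evaluation on the same geometries yields a barrier in electronic energy above the complex of the two partners at ωB97M-V/def2-TZVP//B3LYP-D3(BJ)/def2-SVP in the gas phase that comes to 13.3 kcal/mol.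

Now move on past the top toward the ring. What do you watch for there? Keep your eye on the same two distances and their bond orders, and on the energy relative to the starting complex. Each new bond also has a midpoint of its own on the path: C5-C2 reaches half of its change at 45% of the stretch of the path in which the bonds change, and C6-C7 reaches half of its change at 54% of that stretch.

One more stop, further toward the product end, with the same two contacts in view: at 74% of the stretch of the path in which the bonds change the electronic energy at B3LYP-D3(BJ)/def2-SVP in the gas phase is 36.2 kcal/mol below the complex of the two partners, with C6-C7 at 2.05 Å (bond order 0.73), C5-C2 at 1.67 Å (0.91).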